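`[CH:9]#[N+:5][CH2-:8].C1CC([CH:1]=[CH2:2])C1>>C1CC([C@H:1]2[CH2:8][N:5]=[CH:9][CH2:2]2)C1`

`[CH:9]#[N+:5][CH2-:8].N#CC[CH:1]=[CH2:2]>>N#CC[C@@H:1]1[CH2:8][N:5]=[CH:9][CH2:2]1`

The two reactions shown share their class: either one, taken from left to right as drawn, is a 1,3-dipolar cycloaddition of a nitrile ylide to an alkene.

Both reactions start from the same nitrile ylide, `[CH:9]#[N+:5][CH2-:8]`, with C9 and C8 at its ends and N5 between them. The left-hand side of each also holds an alkene whose double bond joins the methylene carbon C2 to C1. The right-hand side of each is a single neutral molecule with a five-membered ring of C1, C8, N5, C9 and C2. Two bonds are new there: C9-C2 and C8-C1. C2-C1 drops to a single bond, and the carbon-nitrogen triple bond of the ylide stands as a double bond in the ring. None of the drawn bonds breaks. The changed group is the one on C1. In the cyclobutyl member it is a cyclobutyl ring, joined to C1 through a ring carbon. In the cyanomethyl member it is a methylene carrying a cyano group, which lies one carbon away from C1. On both sides of each reaction the group stands directly on C1, an atom whose bonds change.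

A reaction energy is, for both members, the difference between the separate, relaxed molecules of the two sides, left-hand side subtracted from right-hand side; the four numbers rest on the structures optimised in the gas phase; which member has the lower, that is the more negative, reaction energy is said only for differences above 1.0 kcal/mol; neither the kind of energy nor the level changes: each number is an electronic reaction energy at B3LYP-D3(BJ)/def2-SVP.

The cyclobutyl member has a reaction energy of -70.7 kcal/mol in the gas phase, the cyanomethyl member one of -71.3 kcal/mol; with a difference of 0.6 kcal/mol no lower member is named.

For the reaction energy in a conductor-like polarizable continuum model of acetonitrile the calculation returns -70.2 kcal/mol for the cyclobutyl member and -71.3 kcal/mol for the cyanomethyl member; the two differ by 1.1 kcal/mol, with the cyanomethyl member the lower.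

Run the cyanomethyl member's reaction forwards and the cyclobutyl member's backwards, on paper: the energy of that exchange is the cyanomethyl member's reaction energy less the cyclobutyl member's.

Between the gas phase and the conductor-like model of acetonitrile the shifts in reaction energy are +0.5 kcal/mol for the cyclobutyl member, 0.0 kcal/mol for the cyanomethyl member; the difference between the two changes by 0.5 kcal/mol, from -0.6 kcal/mol to -1.1 kcal/mol.

The count for this class covers 328 pairs built from 315 reactions: by size, reaction energies shift by 0.5 kcal/mol in the median and differences change by 0.4 kcal/mol; eight in ten differences change by no more than 0.7 kcal/mol; a lower member can be named in the gas phase in 225 pairs: in the conductor-like model of acetonitrile the same member is lower in 216, the other in none, and the call is too close in 9; this pair was itself counted for the class.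

For a pair of the class that was not counted, take the difference in the conductor-like model of acetonitrile to be its value in the gas phase: within 0.7 kcal/mol of that value eight times out of ten; in 216 of the 225 ranked pairs the lower member stays the same; a difference changes by 0.4 kcal/mol in the median, a reaction energy on its own shifts by 0.5 kcal/mol: more, though not twice as much; the 0.7 kcal/mol reflects how the differences scatter, not how accurate the continuum model is.

For this pair the rule is off by 0.5 kcal/mol, a miss within the 0.7 kcal/mol that covers eight pairs in ten; and a ranking is possible in the conductor-like model of acetonitrile (the cyanomethyl member lower) but not in the gas phase.

How often such an estimate holds was counted on some computed cases of the class; for further cases it may hold less often.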